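On seeing the two structures, the forecaster thought of a ring closure between a four-carbon chain of alternating double bonds and a single carbon-carbon double bond. What do the drawings themselves show? Partner A is `[CH2:8]=[CH:9]/[CH:1]=[CH:5]/COC`, which bears C1, C5, C8 and C9, and partner B is `O=C/[CH:4]=[CH:6]/Cl`, which bears C4 and C6. C5 carries the methoxymethyl group and C8 is a plain methylene end. C6 carries the chlorine and C4 carries the aldehyde group. C8-C4 forms and C5-C6 forms, so a six-membered ring closes. In the drawings C9-C1 rises to a double bond, while C8-C9 drops to a single bond, C1-C5 drops to a single bond and C4-C6 drops to a single bond.

Which of the two new bonds would be the more developed at the saddle point? The forecaster reasoned that C5-C6 joins two substituted carbons, and it reasoned that repulsion between their groups would keep that pair apart. It thought that C8-C4 links an unsubstituted terminus to the carbon next to the carbonyl group, so it expected this contact to be the tighter one. How high would the barrier be? The forecaster argued that the aldehyde group should help somewhat. It thought that the substituents at the C5-C6 end and the need for a cisoid chain would offset this help. Where along the way would the saddle point lie? The forecaster pictured both new bonds as still stretched with partial double-bond character left in the reacting units, so it judged the transition state to be central.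

What has to be known before any of this can be weighed? That the located structure is a true saddle point of the right shape. The optimised structure has a single imaginary frequency of 458i cm-1, and the reacting atoms form a ring of six atoms in an exo arrangement, with the aldehyde carbonyl group s-cis to the C4-C6 double bond. On the course of the path, the path has a single stage.

Now the geometry, one contact at a time. At the unsubstituted end the optimised saddle point shows a C8-C4 distance of 2.44 Å at the transition state. The forecast of 2.17 Å for C8-C4 came out 0.27 Å too short. At the substituted end the calculation finds a C5-C6 distance of 2.08 Å. For this second contact, the forecast of 2.38 Å for C5-C6 came out 0.30 Å too long.

A distance alone does not say how much bonding there is, and a definition is needed: by bond order is meant the Wiberg bond order in the IAO basis, by charge the IAO charge, at B3LYP-D3(BJ)/def2-SVP. With that settled, the bond order of C8-C4 at the transition state, 0.28, is smaller than that of C5-C6, 0.44. The motion along the imaginary mode can be asked the same thing: C5-C6 makes up 64% of the stretching of the two forming bonds in the imaginary mode. Does charge pass between the two molecules? In the calculation, partner A has given up 0.15 e of charge at the transition state. The frontier orbitals give the setting for that, since the gap from the HOMO of partner B to the LUMO of partner A at B3LYP-D3(BJ)/def2-SVP, 6.2 eV, is larger than the gap from the HOMO of partner A to the LUMO of partner B at B3LYP-D3(BJ)/def2-SVP, 4.1 eV.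

How high is the climb? A convention comes before the number: energies are given in electronic energy at ωB97M-V/def2-TZVP//B3LYP-D3(BJ)/def2-SVP in the gas phase, unless something else is named, and a barrier is counted from the separated molecules. Computed in this way, the step has a barrier of 16.9 kcal/mol in electronic energy above the separated molecules at ωB97M-V/def2-TZVP//B3LYP-D3(BJ)/def2-SVP in the gas phase. The blind forecast of 18.0 kcal/mol for the barrier in electronic energy above the separated molecules at ωB97M-V/def2-TZVP//B3LYP-D3(BJ)/def2-SVP in the gas phase came out 1.1 kcal/mol too high, which counts as a hit.

What remains is the place of the saddle point between the two ends. The measure at hand is the change in bond order, and on average the two forming bonds stand at 36% of their change in bond order at the transition state. As to the position, the blind forecast that the transition state would be central does not hold: the transition state is early.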